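How high is the barrier of this step, when one saddle point can be quoted as several different numbers?

Start with the reactant, `[CH3:7][S:9][S@@:3](=[O:4])c1cccnc1`: S3 carries a pyridine ring, the oxygen O4 and the sulfur S9, and S9 carries a methyl group with C7 as its carbon. One hydrogen of that methyl group is H7. The whole step as drawn is `c1cncc([S@@:3]([S:9][CH3:7])=[O:4])c1>>[CH2:7]=[S:9].c1cncc([S:3][OH:4])c1`. The drawing already says which bonds change: H7-O4 forms, H7-C7 breaks, S9-S3 breaks, S3-O4 drops to a single bond, and C7-S9 rises to a double bond.

The step drawn here, read from left to right, is a syn elimination of a thiosulfinate over five centres, giving a thiocarbonyl compound and a sulfenic acid.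

From these structures, a forecaster worked out what to look for. The forecaster reasoned that taking a hydrogen from a methyl group with no activating substituent should cost a lot. It argued that the weak sulfur-sulfur bond would have to break in the same motion as a bent hydrogen transfer. The forecaster judged that the pyridine ring should slightly weaken the sulfur-sulfur bond. For the overall energy, the forecaster reasoned that a weak sulfur-sulfur bond and a carbon-hydrogen bond would be traded for an oxygen-hydrogen bond and a carbon-sulfur pi bond. It expected that pi bond to be weak and the thiocarbonyl product to be high in energy. The forecaster concluded that the step should be uphill in the gas phase.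

Now we can put numbers on the step. What follows is electronic energy at ωB97M-V/def2-TZVP on geometries from B3LYP-D3(BJ)/def2-SVP in the gas phase, with each barrier counted from the reactant at its lowest located minimum, wherever nothing else is named. For this saddle point the calculation gives a barrier that comes to 29.8 kcal/mol above the reactant at its lowest located minimum, in electronic energy at ωB97M-V/def2-TZVP//B3LYP-D3(BJ)/def2-SVP in the gas phase.

The blind forecast of 31.0 kcal/mol for the barrier in electronic energy above the reactant at its lowest located minimum at ωB97M-V/def2-TZVP//B3LYP-D3(BJ)/def2-SVP in the gas phase came out 1.2 kcal/mol too high, which counts as a hit.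

That figure is bare electronic energy, the first kind on our way through the others. Zero-point energy is the vibrational energy that a molecule keeps even in its lowest state. With that term in place, the step has a barrier that comes to 26.3 kcal/mol above the reactant at its lowest located minimum, in electronic energy with zero-point energy at ωB97M-V/def2-TZVP//B3LYP-D3(BJ)/def2-SVP in the gas phase. Enthalpy brings a barrier that comes to 25.9 kcal/mol above the reactant at its lowest located minimum, in enthalpy at ωB97M-V/def2-TZVP//B3LYP-D3(BJ)/def2-SVP in the gas phase. The next kind gives a barrier that comes to 26.6 kcal/mol above the reactant at its lowest located minimum, in free energy (harmonic, 1 atm) at ωB97M-V/def2-TZVP//B3LYP-D3(BJ)/def2-SVP in the gas phase. A change of standard state gives a barrier that comes to 26.6 kcal/mol above the reactant at its lowest located minimum, in free energy (harmonic, 1 M) at ωB97M-V/def2-TZVP//B3LYP-D3(BJ)/def2-SVP in the gas phase. Treating the low modes separately gives a barrier that comes to 26.7 kcal/mol above the reactant at its lowest located minimum, in free energy (low modes after Grimme, 1 atm) at ωB97M-V/def2-TZVP//B3LYP-D3(BJ)/def2-SVP in the gas phase. With the standard state changed again, the step has a barrier that comes to 26.7 kcal/mol above the reactant at its lowest located minimum, in free energy (low modes after Grimme, 1 M) at ωB97M-V/def2-TZVP//B3LYP-D3(BJ)/def2-SVP in the gas phase.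

Now keep the structures and change the method. On the geometries optimised at B3LYP-D3(BJ)/def2-SVP, the saddle point's and those of the minima on both sides, the barrier in electronic energy above the reactant at its lowest located minimum in the gas phase comes to 18.0 kcal/mol at B3LYP-D3(BJ)/def2-SVP, 27.6 kcal/mol at M06-2X/def2-TZVP, 26.9 kcal/mol at PBE0-D3(BJ)/def2-TZVP and 29.8 kcal/mol at ωB97M-V/def2-TZVP. Taking these in turn, with B3LYP-D3(BJ)/def2-SVP as the reference, M06-2X/def2-TZVP//B3LYP-D3(BJ)/def2-SVP gives a barrier, counted from the reactant at its lowest located minimum, that is 9.6 kcal/mol higher, in electronic energy in the gas phase. Next, with B3LYP-D3(BJ)/def2-SVP as the reference, PBE0-D3(BJ)/def2-TZVP//B3LYP-D3(BJ)/def2-SVP gives a barrier, counted from the reactant at its lowest located minimum, that is 8.9 kcal/mol higher, in electronic energy in the gas phase.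

The surroundings come last. At B3LYP-D3(BJ)/def2-SVP, in electronic energy, a conductor-like polarizable continuum model of acetonitrile in place of the gas phase moves the barrier, counted from the reactant at its lowest located minimum, by 1.0 kcal/mol: the two values count as about the same. Then, at B3LYP-D3(BJ)/def2-SVP, in electronic energy, the SMD (solvation model based on density) continuum model of acetonitrile in place of the gas phase moves the barrier, counted from the reactant at its lowest located minimum, by 0.5 kcal/mol: the two values count as about the same. For the second solvent, at B3LYP-D3(BJ)/def2-SVP, in electronic energy, a conductor-like polarizable continuum model of toluene in place of the gas phase moves the barrier, counted from the reactant at its lowest located minimum, by 0.5 kcal/mol: the two values count as about the same. Finally, at B3LYP-D3(BJ)/def2-SVP, in electronic energy, the SMD (solvation model based on density) continuum model of toluene in place of the gas phase moves the barrier, counted from the reactant at its lowest located minimum, by 0.1 kcal/mol: the two values count as about the same.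

That leaves the place where the step leads. The path ends with a 22.2 kcal/mol reaction energy between the minima at the two ends of the path, in electronic energy at ωB97M-V/def2-TZVP//B3LYP-D3(BJ)/def2-SVP in the gas phase. The same ends have a 12.2 kcal/mol reaction energy between the minima at the two ends of the path, in electronic energy at B3LYP-D3(BJ)/def2-SVP in the gas phase. The two sides also show a 25.4 kcal/mol reaction energy between the separate, relaxed molecules of the two sides, in electronic energy at ωB97M-V/def2-TZVP//B3LYP-D3(BJ)/def2-SVP in the gas phase. The blind forecast of 10.0 kcal/mol for the reaction energy in electronic energy between the separate, relaxed molecules of the two sides at ωB97M-V/def2-TZVP//B3LYP-D3(BJ)/def2-SVP in the gas phase came out 15.4 kcal/mol too low.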